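`FC(F)[C:9]#[N+:6][S-:1].C[C:2](C)=[CH:3]c1ccoc1`

A difluoromethyl group sits on C9 and two methyl groups sit on C2 in the reaction as drawn: `FC(F)[C:9]#[N+:6][S-:1].C[C:2](C)=[CH:3]c1ccoc1>>C[C:2]1(C)[S:1][N:6]=[C:9](C(F)F)[C@H:3]1c1ccoc1`. The step drawn here, read from left to right, is a 1,3-dipolar cycloaddition of a nitrile sulfide to an alkene. The nitrile sulfide `FC(F)[C:9]#[N+:6][S-:1]` is a chain of three atoms, C9, N6 and S1, with a triple bond between C9 and N6. N6 carries the formal positive charge and S1 the formal negative charge. S1 bears nothing beyond N6, while C9 bears the difluoromethyl carbon, which holds two fluorines and one hydrogen. The alkene `C[C:2](C)=[CH:3]c1ccoc1` has C3-C2 as its double bond. C2 carries the two methyl groups and no hydrogen. C3 carries one hydrogen and a furan ring of four carbons and one oxygen, attached to C3 through a ring carbon that has no bond to the ring oxygen. The furan ring and the two methyl groups take no part in the bond changes as drawn. C9-C3 forms between the carbon end of the nitrile sulfide and the alkene carbon that bears the furan ring. S1-C2 forms between the sulfur end and the alkene carbon that bears the two methyl groups. In the same step C9-N6 drops to a double bond and C3-C2 drops to a single bond. The bond between sulfur and nitrogen is drawn single on both sides. The product `C[C:2]1(C)[S:1][N:6]=[C:9](C(F)F)[C@H:3]1c1ccoc1` carries no formal charges and holds a new five-membered ring of S1, N6, C9, C3 and C2. In that ring C2 bears sulfur and the two methyl groups, C3 is a stereocentre with its hydrogen and the furan ring, and C9 bears the difluoromethyl group and a double bond to nitrogen. On geometries from B3LYP-D3(BJ)/def2-SVP throughout: electronic energies in the gas phase, with barriers from the separated molecules. Between B3LYP-D3(BJ)/def2-SVP and B3LYP-D3(BJ)/def2-TZVP this step's barrier moves by +4.0 kcal/mol: from 2.2 kcal/mol to 6.2 kcal/mol. In its class, 462 steps computed alike, the same change comes to +3.0 kcal/mol in the median and to between +2.2 kcal/mol and +4.2 kcal/mol in eight of ten: this step lies inside that span. A next step of this class computed alike: its barrier at B3LYP-D3(BJ)/def2-SVP plus the class's median, give or take 1.2 kcal/mol, is what to expect at B3LYP-D3(BJ)/def2-TZVP: it held in eight of ten or more of these steps. On this step itself 2.2 kcal/mol with the median added gives 5.2 kcal/mol, 1.0 kcal/mol from the 6.2 kcal/mol at B3LYP-D3(BJ)/def2-TZVP: within that allowance; without the median added the miss is 4.0 kcal/mol; this step is one of the 462 steps counted.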